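What has to be known before anything can be said about this step? Start with the drawing: `C/[C:1](=[N:9]\c1ccccc1)[N-:8][N+:4]#[C:3]c1cccnc1>>C[c:1]1[n:9](-c2ccccc2)[c:3](-c2cccnc2)[n:4][n:8]1`. On C1 sits a methyl group, and C1 is double-bonded to N9, which carries a phenyl ring. C1 is also bonded to N8, the atom with the formal negative charge, and N8 to N4, the atom with the formal positive charge. N4 is triple-bonded to C3, and C3 carries a pyridine ring. The atoms C3 and N9 stand at the two ends of this chain. The one new bond in the drawing is C3-N9, which closes a five-membered ring of C1, N9, C3, N4 and N8. The phenyl ring stays on N9 and the pyridine ring stays on C3. The step drawn here, read from left to right, is a ring closure of an N-imidoyl nitrile imine to a 4H-1,2,4-triazole.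

The drawing names no energy. For that, a saddle point and the minima on both sides of it were located by optimisation at B3LYP-D3(BJ)/def2-SVP in the gas phase. Every other level here is a single point on those same structures. Two questions stand open. How high is the barrier at the geometry's own level? And what does each of the other levels give for that barrier and for the reaction energy?

Unless the sentence names something else, read every energy as electronic energy at B3LYP-D3(BJ)/def2-SVP in the gas phase and every barrier as measured from the minimum at the reactant end of the path. The saddle point of the ring closure stands at a 4.0 kcal/mol barrier above the minimum at the reactant end of the path, in electronic energy at B3LYP-D3(BJ)/def2-SVP in the gas phase. And what separates the two ends? The step has a reaction energy of -51.3 kcal/mol between the minima at the two ends of the path, in electronic energy at B3LYP-D3(BJ)/def2-SVP in the gas phase.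

Would another level return the same two numbers? The structures stay fixed from here on. What barrier does the next level give? On those geometries the calculation gives a 6.3 kcal/mol barrier above the minimum at the reactant end of the path, in electronic energy at B3LYP/def2-SVP//B3LYP-D3(BJ)/def2-SVP in the gas phase. The two ends then stand at a reaction energy of -46.6 kcal/mol between the minima at the two ends of the path, in electronic energy at B3LYP/def2-SVP//B3LYP-D3(BJ)/def2-SVP in the gas phase. How large is the shift in the barrier? Going from B3LYP-D3(BJ)/def2-SVP to B3LYP/def2-SVP//B3LYP-D3(BJ)/def2-SVP, in electronic energy in the gas phase, raises the barrier, counted from the minimum at the reactant end of the path, by 2.3 kcal/mol.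

And the level after that, what does it return for the saddle point? On the same geometries it returns a 4.6 kcal/mol barrier above the minimum at the reactant end of the path, in electronic energy at M06-2X/6-31G(d)//B3LYP-D3(BJ)/def2-SVP in the gas phase. And for the two ends? Here the step has a reaction energy of -58.8 kcal/mol between the minima at the two ends of the path, in electronic energy at M06-2X/6-31G(d)//B3LYP-D3(BJ)/def2-SVP in the gas phase. What is the difference from the geometry's own level? Going from B3LYP-D3(BJ)/def2-SVP to M06-2X/6-31G(d)//B3LYP-D3(BJ)/def2-SVP, in electronic energy in the gas phase, moves the barrier, counted from the minimum at the reactant end of the path, by 0.6 kcal/mol: the two values count as about the same.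

And the last level, which keeps the same functional and changes the basis set? On those geometries the saddle point stands at a 5.6 kcal/mol barrier above the minimum at the reactant end of the path, in electronic energy at M06-2X/def2-TZVP//B3LYP-D3(BJ)/def2-SVP in the gas phase. The two ends stand at a reaction energy of -55.1 kcal/mol between the minima at the two ends of the path, in electronic energy at M06-2X/def2-TZVP//B3LYP-D3(BJ)/def2-SVP in the gas phase. One number remains to be asked for, the shift in the barrier. Going from B3LYP-D3(BJ)/def2-SVP to M06-2X/def2-TZVP//B3LYP-D3(BJ)/def2-SVP, in electronic energy in the gas phase, raises the barrier, counted from the minimum at the reactant end of the path, by 1.6 kcal/mol.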